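`CC[S-:2].CC(C)(C)[CH2:9][Br:1]`

Let us put the bond changes on the board. S2-C9 forms, and C9-Br1 breaks. That is the whole list, and everything else in the two molecules keeps its connections.

Now the structures. The sulfur partner is `CC[S-:2]`: an ethyl group on S2, and S2 carries the formal negative charge. The carbon partner is `CC(C)(C)[CH2:9][Br:1]`: C9 is a methylene carbon, bonded on one side to Br1 and on the other to a quaternary carbon that bears three methyl groups. On the product side we draw the thioether `CC[S:2][CH2:9]C(C)(C)C`, where S2 now sits between the ethyl group and C9, and the free anion `[Br-]`, which has taken over the negative charge.

What do we want to know as we walk along the path? We write the questions down and leave them open. Where do the atoms stand, and what is the energy, at the start of the stretch in which the bonds change? Where on that stretch does the transition state lie? How high is it? At which points are the two bonds half changed? Does the path run through in one go? And where do we stand at the product end?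

We need two conventions for all that. For the energies, the level is B3LYP-D3(BJ)/ma-def2-SVP (with p functions on hydrogen) in a conductor-like polarizable continuum model of acetonitrile and the energies are given in electronic energy, unless something else is named; a barrier is counted from the complex of the two partners; the geometries were optimised in that medium too. For the bonds, charges are IAO charges and bond orders are Wiberg bond orders in the IAO basis.

We start at the reactant end and look at the two distances around C9, the one to sulfur and the one to bromine. In the calculation, 3% into the stretch of the path in which the bonds change, the electronic energy at B3LYP-D3(BJ)/ma-def2-SVP (with p functions on hydrogen) in a conductor-like polarizable continuum model of acetonitrile stands at 6.9 kcal/mol above the complex of the two partners; S2-C9 is 3.21 Å long (bond order 0.05), C9-Br1 is 2.10 Å long (0.88).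

From here we keep our eyes on the same two distances and ask where the top of the profile is. On that question, the transition state lies at 42% of the stretch of the path in which the bonds change. As for its character, judged by how far the bond changes have come, the transition state is central.

How high is that top? The path's own level yields a barrier of 13.4 kcal/mol in electronic energy above the complex of the two partners at B3LYP-D3(BJ)/ma-def2-SVP (with p functions on hydrogen) in a conductor-like polarizable continuum model of acetonitrile. A single-point energy on the same geometries gives a barrier of 18.3 kcal/mol in electronic energy above the complex of the two partners at ωB97M-V/def2-TZVP//B3LYP-D3(BJ)/ma-def2-SVP (with p functions on hydrogen) in a conductor-like polarizable continuum model of acetonitrile.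

Next we take the bonds one at a time and ask for the midpoint of each change. For the sulfur side, S2-C9 is half changed at 54% of the stretch of the path in which the bonds change. For the bromine side, C9-Br1 is half changed at 42% of that stretch.

Is there any stop on the way? The computed profile says that the path runs in one stage.

What is left is the product end. We look once again at C9 and its two neighbours, S2 and Br1, and at the energy relative to where we began. There, 99% into the stretch of the path in which the bonds change, the electronic energy at B3LYP-D3(BJ)/ma-def2-SVP (with p functions on hydrogen) in a conductor-like polarizable continuum model of acetonitrile stands at 9.4 kcal/mol below the complex of the two partners; S2-C9 is 2.09 Å long (bond order 0.92), C9-Br1 is 3.03 Å long (0.04).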